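`[H]/[N:11]=[N:8]/C(=C)[CH:12](N)[OH:2]>>C=C([NH:8][NH2:11])[C:12](N)=[O:2]` is the first reaction, and `N[N@@H+:6]([O-:13])[CH3:7]>>N[NH:6][O:13][CH3:7]` is the second reaction. Does the double hydrogen transfer from a hemiaminal onto a diazene or the methyl shift from nitrogen to oxygen carry the higher barrier, and is the answer the same in electronic energy and in free energy?

The reactant of the first reaction, `[H]/[N:11]=[N:8]/C(=C)[CH:12](N)[OH:2]`, is an open chain of seven heavy atoms with no ring anywhere. At one end stands the diazene unit: N11 carries one hydrogen and is doubly bonded to N8, and N8 is attached to an alkene carbon. That alkene carbon bears a methylene end and, at its third position, C12. C12 is the hemiaminal carbon: it holds an amino group, a hydroxyl group made up of O2 and H2, and the hydrogen H12. Two hydrogens therefore sit on neighbouring atoms, H12 on C12 and H2 on O2, and the nitrogen-nitrogen double bond stands on the next carbon along the chain. The product, `C=C([NH:8][NH2:11])[C:12](N)=[O:2]`, holds the same atoms in a new arrangement. N8 carries the former H12, and N11 carries the former H2 beside the hydrogen it had at the start. C12 is now the carbonyl carbon of a primary amide, with O2 doubly bonded to it and the amino group still in place. Bond by bond, N8-H12 forms and C12-H12 breaks, which takes H12 from carbon to nitrogen. N11-H2 forms and O2-H2 breaks, which takes H2 from oxygen to nitrogen. Two bonds form and two break, all of them bonds to hydrogen. Two further bonds change in order as drawn. C12-O2 rises to a double bond, and N8-N11 drops to a single bond. At the transition state the reacting atoms form a ring of six atoms. Going round it, one meets C12, H12, N8, N11, H2 and O2. The alkene with its methylene end stands in both drawings, and so does the link from the alkene carbon to N8. What is new at the end is a carbonyl group, a hydrazine unit with its two nitrogens singly bonded, and two nitrogen-hydrogen bonds. What is gone is the hydroxyl group, the carbon-hydrogen bond on C12 and the nitrogen-nitrogen double bond.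

The reactant of the second reaction, `[CH3:7][N@@H+:6](N)[O-:13]`, holds four heavy atoms. N6 stands at its centre and carries four different groups: an amino group, one hydrogen, the methyl carbon C7 and the oxygen O13. N6 bears a formal positive charge and O13 a formal negative charge, so the neutral molecule holds two opposite charges on neighbouring atoms. The drawing also fixes how the four groups are arranged around N6, a stereocentre. The product, `[CH3:7][O:13][NH:6]N`, is an open chain that runs from C7 through O13 and N6 to the amino nitrogen. C7-O13 forms and C7-N6 breaks, which takes the methyl group from nitrogen to the neighbouring oxygen. One bond forms and one breaks, and neither of them is a bond to hydrogen. All six hydrogens stay on the atoms that carried them: three on C7, one on N6 and two on the amino nitrogen. The nitrogen-oxygen link and the nitrogen-nitrogen link stand in both drawings. What is new at the end is a methoxy group on N6. Both formal charges are gone, N6 carries three groups, and the stereocentre has disappeared.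

Side by side, the two drawings share a plan. Each arrow leads from one open-chain molecule to an isomer of it, with every atom of the reactant found again in the product. Each molecule holds a nitrogen-nitrogen link and one oxygen. The contrasts lie in what moves and what surrounds it. The first reaction moves two hydrogens between heavy atoms, and the second reaction moves one methyl group between two neighbouring heavy atoms. The first reaction forms or breaks four bonds, the second reaction two. The first reaction also turns one single bond into a double bond and one double bond into a single bond, and the drawing of the second reaction shows no such change. The first reaction starts from a molecule without formal charges, the second reaction from a molecule with two of them. The first reaction carries an alkene and an amino group through unchanged, and the second reaction carries its amino group through unchanged. Read off the two drawings, in the first reaction a hydrogen is among the atoms whose bonds form or break, in the second reaction none is; both start from one molecule and end as one; the two are paired because their electronic barriers lie within 5.0 kcal/mol, their heavy atoms within three, they share no molecule and are not of one class.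

All barriers here stand at ωB97M-V/def2-TZVP on geometries from B3LYP-D3(BJ)/def2-SVP in the gas phase; each barrier is counted from the minimum at the reactant end of the path. Temperature 298.15 K; zero-point and thermal terms from a frequency calculation at B3LYP-D3(BJ)/def2-SVP. From electronic energy to free energy, the first reaction's barrier in kcal/mol reads 66.0 (electronic energy), 60.1 (zero-point energy added), 60.0 (enthalpy), 60.3 (free energy, harmonic, 1 atm), 60.3 (free energy, low modes after Grimme, 1 M). From electronic energy to free energy, the second reaction's barrier in kcal/mol reads 64.7 (electronic energy), 62.2 (zero-point energy added), 62.4 (enthalpy), 61.8 (free energy, harmonic, 1 atm), 61.9 (free energy, low modes after Grimme, 1 M). Moving the standard state from 1 atm to 1 M leaves both free-energy barriers as they are: in each reaction one species goes in and one saddle point comes out. What is left of the last step once the standard state is set aside, about 0.0 in the first reaction and about 0.0 kcal/mol in the second, is the low modes' treatment after Grimme.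

The first reaction's barrier is the higher by 1.3 kcal/mol in electronic energy and the lower by 1.6 kcal/mol in free energy (low modes after Grimme, 1 M): the two have changed places. Zero-point energy changes the first reaction's barrier less the second's by -3.4, the step to enthalpy by -0.3, the step to free energy by +0.9 and the last step by -0.1 kcal/mol: -2.9 kcal/mol in all, from +1.3 kcal/mol in electronic energy to -1.6 kcal/mol in free energy (low modes after Grimme, 1 M); a plus raises the first reaction's barrier against the second's. No other step moves the gap as far as zero-point energy does; in 74 of every 100 pairs of this kind (a hydrogen at the changing bonds in one reaction alone; both from one molecule to one) drawn as this one is, computed alike, in which one step leads at all, the same step leads; what zero-point energy gives, the step to free energy takes back in part. With zero-point energy the first reaction's barrier changes by -5.9 and the second reaction's by -2.5 kcal/mol: the lower step, by 3.4 kcal/mol, is the first reaction's. The bond C12-H12 sits on the carbon that carries the amino group and the hydroxyl group, next to the alkene carbon that bears N8. Above 2,500 cm-1 the first reaction has seven modes in the reactant and five at the saddle point, the second six and six; in both the first count equals the number of bonds to hydrogen atoms; C12-H12 and O2-H2, the two bonds to hydrogen that break in the first reaction, stand beside two such modes that are missing at its saddle point; the second reaction has no bond to hydrogen that breaks and keeps every such mode. Both drawings carry bonds to hydrogen beside everything else; of the two zero-point steps the modes above 2,500 cm-1 give -9.1 in the first reaction and -0.1 kcal/mol in the second, 9.0 kcal/mol apart, the lower in the first reaction; all other modes together give +3.2 in the first and -2.4 kcal/mol in the second. Back at the two drawings, the double hydrogen transfer stands beside the methyl shift; in this pair, as in 79 of 100 of its kind, the lower zero-point step is that of the reaction with a hydrogen among the atoms whose bonds form or break; here every pair of the kind is counted, whichever step leads, and only the two zero-point steps are compared. The modes above 2,500 cm-1 are the stretches of the bonds to hydrogen; in the first reaction the two bonds to hydrogen that break have no such stretch at the saddle point, and these stretches' zero-point energy comes off the barrier; the modes above 2,500 cm-1 put 9.0 kcal/mol between the two zero-point steps, and all other modes together take back 5.6 kcal/mol of it.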